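How high is the barrier in this step, you ask? Start with the drawing, and the figure will come at the end of our walk.

`[RhH2+:6]<-1<-2(<-[P:3](C)(C)CC[P:5]1(C)C)(<-[CH:7](CO[C@@H]1C=C[C@H](CC1)N(c1ccc(Br)c[n:4]1)O)=[CH2:2]2)<-[OH:1]C>>[RhH+:6]<-1([C@@H:7]([CH3:2])CO[C@H]2CC[C@H](N(c3ccc(c[n:4]3)Br)O)C=C2)(<-[OH:1]C)<-[P:3](C)(C)CC[P:5]1(C)C`

As drawn, the step is an insertion of an alkene into one rhodium-hydrogen bond of a cationic dihydride. Look first at what sits on the metal. At the start Rh6 carries bis(dimethylphosphino)ethane and methanol. Rh6 also carries H6, a second hydrogen without a label, and the alkene, held side-on through C7 and C2. The source of both energies and geometries is OrbMol v2, a neural network potential. That alkene is the end of an ether arm on a six-membered ring. The ring has its own carbon-carbon double bond, which stays off the metal, and it also bears a nitrogen with a hydroxyl group and a bromine-carrying pyridine, whose ring nitrogen is N4.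

Now, which atoms move? C2-H6 forms, and Rh6-H6 and Rh6-C2 pass into an agostic contact. In the drawn end, C7 sits on Rh6 and C2 is a methyl group.

The drawing leaves some questions open. Does the alkene have to turn first? The alkene starts lined up with the bond from Rh6 to H6, so no turn is in the barrier. Does H6 really leave the metal? The drawing leaves it out, but at the end H6 and C2 are still held by Rh6, an agostic contact. Does H1 of the methanol keep its place beside N4? H1···N4 stays at 1.8 Å throughout.

Follow the shape along the path, starting at the metal. Rh6-H6 goes from 1.57 Å through 1.62 Å at the saddle point to 1.87 Å. Rh6-C2 comes to 2.25 Å in the transition state, against 2.32 Å in the reactant form and 2.34 Å in the product form. Rh6-C7 passes from 2.13 Å in the transition state to 2.04 Å in the product form. Inside the old alkene, C7-C2 is 1.36 Å in the reactant form, 1.42 Å at the transition state and 1.49 Å in the product form. The two phosphorus atoms have their own course. Rh6-P3 goes from 2.39 Å in the reactant form to 2.33 Å at the saddle point and to 2.24 Å in the product form. Rh6-P5 comes to 2.30 Å at the saddle point, against 2.24 Å in the reactant form and 2.36 Å in the product form. How long is the new bond? C2-H6 is 1.18 Å in the product form. No length is given for C2-H6 at the saddle point, where the method is less sure.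

Now for the energies. OrbMol v2 was fitted to ωB97M-V/def2-TZVPD, and a small network trained at that level on similar steps corrected the electronic energies. The whole is a singly charged cation, taken without a counterion. Barriers start from the first minimum, as gas-phase electronic energy. Your answer is a saddle point 5.4 kcal/mol above the start. The barrier rests on a single initial conformer. End minus start comes to 0.3 kcal/mol, and the two count as level. Forms with the ligands rearranged were not computed. The electronic energies contain no zero-point energy, while a hydrogen moves in this step.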